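Let me read the drawing. The reactant is `O=[C:7]1[O:6][C@@H:3]2[CH:9]=[CH:2][C@@:1]1(F)[CH:5]=[C:10]2C(F)F`. Fluorine sits on C1. C1 also holds the carbonyl carbon C7. C3 carries a hydrogen and the ring oxygen O6. Next to C3 stands C10, and C10 bears the difluoromethyl group. C5 and C10 share a double bond. C2 and C9 share the other one. C7 and O6 make a bridge between C1 and C3.

Now the whole step: `O=[C:7]1[O:6][C@@H:3]2[CH:9]=[CH:2][C@@:1]1(F)[CH:5]=[C:10]2C(F)F>>O=[C:7]=[O:6].FC(F)[c:10]1[cH:3][cH:9][cH:2][c:1](F)[cH:5]1`. Two bonds break, C1-C7 and C3-O6. I hold on to those two.

The step drawn here, read from left to right, is a retro-Diels-Alder loss of carbon dioxide from the bicyclic adduct of a 2-pyrone and an alkyne.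

Here is what one would expect from the structures alone. The forecaster reasoned that a benzene ring and a very stable small molecule would drive the step. The forecaster expected no intermediate, with one transition state and a single stage. The forecaster reasoned that C1-C7 would be the weaker of the two bonds because it lies next to the carbonyl and the fluorine on C1 should weaken it further. C1-C7 should stretch first, and C3-O6 should follow. A strongly exothermic step should have a transition state that resembles the reactant and comes early. The forecaster guessed a figure for the barrier from that weakening.

I take these one at a time. I need my terms fixed now. Barriers are counted from the minimum at the reactant end of the path; unless something else is named they are given in electronic energy, in the gas phase, at B3LYP-D3(BJ)/def2-SVP. By bond order is meant the Wiberg bond order in the IAO basis.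

How many stages does the path have? The blind forecast that the path would run in one stage holds: the path has a single stage.

My eye goes to C1-C7 and C3-O6. In the calculation, at 5% of the stretch of the path in which the bonds change the electronic energy at B3LYP-D3(BJ)/def2-SVP in the gas phase is 4.4 kcal/mol above the minimum at the reactant end of the path, with C1-C7 at 1.60 Å (bond order 0.82), C3-O6 at 1.60 Å (0.80).

Where does the transition state lie? The transition state comes at 34% of the stretch of the path in which the bonds change.

How far have the two breaking bonds gone there? The blind forecast that the transition state would be early holds: the two breaking bonds have made 39% of their change in bond order at the transition state, on average: by that measure (under 40% early, over 60% late) it is early; where it lies on the way, in per cent of the stretch, is another measure.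

Now I want the height. The computed climb comes out as a barrier in electronic energy above the minimum at the reactant end of the path at ωB97M-V/def2-TZVP//B3LYP-D3(BJ)/def2-SVP in the gas phase that comes to 18.5 kcal/mol. Beside it stands a barrier in electronic energy above the minimum at the reactant end of the path at B3LYP-D3(BJ)/def2-SVP in the gas phase that comes to 13.6 kcal/mol. The blind forecast of 27.0 kcal/mol for the barrier in electronic energy above the minimum at the reactant end of the path at B3LYP-D3(BJ)/def2-SVP in the gas phase came out 13.4 kcal/mol too high.

Do C1-C7 and C3-O6 change together or one after the other? The blind forecast that C1-C7 would change before C3-O6 along the path stays open: the calculation does not settle it.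

I go on beyond the saddle point and return to C1-C7 and C3-O6. On the computed path, at 95% of the stretch of the path in which the bonds change the electronic energy at B3LYP-D3(BJ)/def2-SVP in the gas phase is 25.8 kcal/mol below the minimum at the reactant end of the path, with C1-C7 at 2.36 Å (bond order 0.07), C3-O6 at 2.31 Å (0.03). At 95% of that stretch the path is not yet at its end: the energy there lies 31.5 kcal/mol above the minimum at the product end of the path. The calculation gives a -57.3 kcal/mol reaction energy in electronic energy between the minima at the two ends of the path at B3LYP-D3(BJ)/def2-SVP in the gas phase.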